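The molecule is drawn here: `[c:1]1([NH:6][C:5]([N:4]2[CH2:7]CC3NC(c4c(n(c5c(c4O)cccc5)CCC(C)C)=O)=NS(C=3[CH2:3]2)(=O)=O)=[O:2])ccccc1` Its isopentyl chain sits on the ring nitrogen of a quinolinone, whose ring carbonyl and hydroxyl group flank the carbon bearing the next ring. That carbon is attached to a six-membered ring holding a sulfonyl group and an amine hydrogen, fused through its alkene to a second six-membered ring. In this second ring, N4 lies between the methylenes C3 and C7, and C3 is attached to the alkene carbon that carries the sulfonyl group. Outside the ring, N4 bears the carbonyl carbon C5, which holds O2 and N6, and N6 carries a phenyl ring. The moving part is C5-N4. What happens here is a turn about the bond from carbon to nitrogen of a urea. About that bond, O2, N6 and the phenyl ring swing as one unit against the fused rings. The neural network potential OrbMol v2 produced both energies and geometries.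

The forecaster began at the carbonyl, reasoning that N4 donated its electron pair into C5 and that rotation broke this overlap. It then weighed the shared carbonyl: N6 competed for it and could donate more strongly as N4 left conjugation, which pointed to a barrier below that of a simple amide, even with the phenyl ring weakening N6 and with N4 pyramidalising at the saddle. Little steric penalty was anticipated, the ring nitrogen being tied back. The two ends differed only in which methylene faced O2, and as both were methylenes they were judged nearly degenerate. A weak contact between O2 and the slightly acidic allylic hydrogens of C3 favoured the end, while the N6 hydrogen feeling the sulfonyl oxygens on the side of C3 favoured the start, and the forecaster leaned slightly towards the start. At the saddle it pictured the axis stretched almost to a single bond.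

Gas-phase electronic energy is meant, measured from the starting minimum, save where noted. The rotation carries a barrier of 6.9 kcal/mol in electronic energy and a free energy barrier of 7.6 kcal/mol at 298 K (low modes treated after Grimme). The path began from a single starting conformer. Opposite it stands a return barrier of 4.4 kcal/mol in electronic energy. The end lies 2.5 kcal/mol above the start in electronic energy, and in free energy at 298 K the end lies at 2.4 kcal/mol against the start. The side of O2 is held by C7 in the starting form and by C3 in the final form. The torsion O2-C5-N4-C7 moves from about -15° in the starting form to 63° at the top of the barrier and to about 145° in the final form. In the starting form the dihedral angle O2-C5-N4-C3 is about -170°, at the top of the barrier -58°, in the final form about 0°. C5-N4 passes from 1.39 Å in the starting form to 1.45 Å at the top of the barrier and to 1.39 Å in the final form. The sum of the three bond angles at N4 reads about 330° at the top of the barrier, against 356° in the starting form and 352° in the final form. At the top of the barrier both groups on N4 lean toward O2, one on each face of the carbonyl plane. Only one of the two ways over the top was calculated. In the starting form C5-N6 is 1.37 Å, at the top of the barrier 1.36 Å, in the final form 1.38 Å, and in the starting form C5-O2 is 1.22 Å, at the top of the barrier 1.21 Å, in the final form 1.21 Å. The tilt about C5-N6, counted from flat, is about 5° in the starting form, about 0° at the top of the barrier and about 0° in the final form. The potential aims to copy ωB97M-V with def2-TZVPD.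

The forecast can now be read against these figures. On the barrier in electronic energy the forecaster offered 11.5 kcal/mol, which is 4.6 kcal/mol too high. The guess for end minus start in electronic energy, 0.4 kcal/mol, ended up 2.1 kcal/mol too low. For the axis at the saddle point the guess, 1.45 Å, equals what was computed.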